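`CC[O:7][C@:1]1(CCC(C)C)[N:5]=[N:8]1>>CC[O:7][C:1]CCC(C)C.[N:5]#[N:8]`

`CC[O:7][C@@:1]1(COC(C)(C)C)[N:5]=[N:8]1>>CC[O:7][C:1]COC(C)(C)C.[N:5]#[N:8]`

As drawn, from left to right, either reaction is a loss of dinitrogen from a diazirine to a carbene.

Both molecules are built on one unchanged core, a three-membered ring of one carbon and two nitrogens with a double bond between the nitrogens. In the isobutyl member and the tert-butoxy member alike, the ring carbon is C1 and the nitrogens are N5 and N8; C1 also bears a methylene carbon and an ethoxy group, bound through its oxygen O7. Two bonds break, C1-N5 and C1-N8, and no new bond is drawn between separate atoms. The N5-N8 bond, double in the ring, is triple in the dinitrogen that departs. The one change lies on the methylene carbon, an atom next to C1 that belongs to neither broken bond. In the isobutyl member this carbon carries an isobutyl group, attached through carbon; in the tert-butoxy member it carries a tert-butoxy group, attached through oxygen. The first atom of either group lies two bonds from C1. Each reaction gives dinitrogen and an open-chain carbene, with C1 as the carbene carbon, still bearing the ethoxy group and the methylene carbon with its group.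

The barriers are given in electronic energy, in the gas phase; for either member a barrier is the height above the reactant at its lowest located minimum; two barriers that lie 1.0 kcal/mol or less apart count as too close to call; both levels use one set of geometries, optimised at B3LYP-D3(BJ)/def2-SVP.

At B3LYP-D3(BJ)/def2-SVP the calculation gives 27.6 kcal/mol for the isobutyl member and 25.6 kcal/mol for the tert-butoxy member; the gap is 2.0 kcal/mol, and the lower barrier is the tert-butoxy member's.

At ωB97M-V/def2-TZVP one finds a barrier of 28.6 kcal/mol for the isobutyl member and of 27.2 kcal/mol for the tert-butoxy member: the two lie 1.4 kcal/mol apart, and the tert-butoxy member has the lower barrier.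

With the change of level the isobutyl member's barrier moves by +1.0 kcal/mol and the tert-butoxy member's by +1.6 kcal/mol; the tert-butoxy member's barrier less the isobutyl member's makes a gap of -2.0 kcal/mol before the change and of -1.4 kcal/mol after, a move of 0.6 kcal/mol.

For the 102 pairs counted in this class, which 78 reactions make up, the sizes of the moves have these medians: 0.6 kcal/mol for a barrier, 0.6 kcal/mol for a gap; for eight of ten gaps the move is 1.2 kcal/mol or less; the order that is called at B3LYP-D3(BJ)/def2-SVP, in 60 pairs, stands at ωB97M-V/def2-TZVP in 58, is turned round in none and is too close to call in 2; this pair is one of those counted.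

Turning to a further pair of the class, what the gap is at B3LYP-D3(BJ)/def2-SVP serves as the estimate at ωB97M-V/def2-TZVP, and eight of ten stay within 1.2 kcal/mol of that; a barrier's own median move, 0.6 kcal/mol, does not exceed a gap's 0.6 kcal/mol; these numbers are on the change of level alone, not on how true either level is.

The gap of this pair moves by 0.6 kcal/mol, which lies within the 1.2 kcal/mol that covers eight cases of ten; the tert-butoxy member has the lower barrier at B3LYP-D3(BJ)/def2-SVP and at ωB97M-V/def2-TZVP alike: the order holds.

How often such an estimate holds was counted on some computed cases of the class; for further cases it may hold less often.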